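Take the step as drawn: `COC[N:7]=[N+:2]=[N-:8].C[C:6](C)=[CH:5]C(=O)C(F)(F)F>>COC[N:7]1[N:2]=[N:8][C:6](C)(C)[C@@H:5]1C(=O)C(F)(F)F`. Two bonds have to be made, N7-C5 and N8-C6, and no bond is marked to break outright. What has to give way instead lies in the multiple bonds of the two reactants. N7-N2 drops to a single bond. C5-C6 drops to a single bond. N7 carries the methoxymethyl group, C6 carries two methyl groups, and C5 carries a hydrogen and the carbonyl group with its trifluoromethyl group. Once N7, N2, N8, C6 and C5 are joined, a ring of five atoms has closed.

The step drawn here, read from left to right, is a 1,3-dipolar cycloaddition of an azide to an alkene.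

A sceptic asks next what "the barrier" of this step actually names. Is it one number at all? Counted from which zero, in which kind of energy, and by which method? Each of these has to be settled before a value can mean anything. Here, energies are given in electronic energy at ωB97M-V/def2-TZVP//B3LYP-D3(BJ)/def2-SVP in the gas phase and a barrier is counted from the separated molecules, unless something else is named.

Then the structure at the top of the path. In the calculation, the transition state holds the reacting atoms in a ring of five atoms, and it is s-cis: the oxygen of the carbonyl group on C5 stands on the same side of its bond to C5 as the double bond C5-C6. How high does that saddle point stand? The calculation gives a 22.0 kcal/mol barrier in electronic energy above the separated molecules at ωB97M-V/def2-TZVP//B3LYP-D3(BJ)/def2-SVP in the gas phase.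

That is one reading of one structure. What becomes of it when the structures stay fixed and the method of the energy is exchanged? Level after level on the same structures (the saddle point and the minima on both sides, from B3LYP-D3(BJ)/def2-SVP), the barrier in electronic energy above the separated molecules in the gas phase reads 13.7 kcal/mol at B3LYP-D3(BJ)/def2-SVP, 13.2 kcal/mol at PBE0-D3(BJ)/def2-SVP, 19.2 kcal/mol at PBE0-D3(BJ)/def2-TZVP, 24.5 kcal/mol at ωB97X-D/def2-TZVP and 22.0 kcal/mol at ωB97M-V/def2-TZVP.

Each reading still needs a fixed reference, and the method that produced the geometry is the one to hand. What is the gap from that reference, reading by reading? Set against B3LYP-D3(BJ)/def2-SVP, PBE0-D3(BJ)/def2-SVP//B3LYP-D3(BJ)/def2-SVP moves the barrier, counted from the separated molecules, by 0.5 kcal/mol: the two values count as about the same; both barriers are in electronic energy in the gas phase. And the next reading along? Set against B3LYP-D3(BJ)/def2-SVP, PBE0-D3(BJ)/def2-TZVP//B3LYP-D3(BJ)/def2-SVP raises the barrier, counted from the separated molecules, by 5.5 kcal/mol; both barriers are in electronic energy in the gas phase. And the remaining comparison? Set against B3LYP-D3(BJ)/def2-SVP, ωB97X-D/def2-TZVP//B3LYP-D3(BJ)/def2-SVP raises the barrier, counted from the separated molecules, by 10.8 kcal/mol; both barriers are in electronic energy in the gas phase.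

One question is left: where does the step lead?

The path has a -11.0 kcal/mol reaction energy in electronic energy between the minima at the two ends of the path at B3LYP-D3(BJ)/def2-SVP in the gas phase.

The step ends with a -18.0 kcal/mol reaction energy in electronic energy between the minima at the two ends of the path at ωB97M-V/def2-TZVP//B3LYP-D3(BJ)/def2-SVP in the gas phase.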